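Start with what is drawn. In the reactant `C[CH:6](/[C:5](N)=[CH:7]/O)[NH2:1]` the amino nitrogen N1 sits on C6, a carbon that also carries a methyl group and one hydrogen. C6 is joined to C5, which bears a second amino group, and C5 is double-bonded to C7, the carbon that carries the hydroxyl group. In the product `C/[CH:6]=[C:5](/N)[CH:7](O)[NH2:1]` N1 is found on C7, next to that hydroxyl group, and the double bond now lies between C6 and C5. So the amino group walks from one end of a three-carbon chain to the other. C6-N1 breaks and N1-C7 forms. C5-C7 drops to a single bond and C6-C5 rises to a double bond. No proton moves and no second molecule takes part. The reacting atoms N1, C6, C5 and C7 form a ring of four atoms at the transition state.

What would one expect from these structures alone? The forecaster reasoned that a lone amino group crossing the chain has only one way through, a single saddle point with N1 bridging both end carbons. With no intermediate or shoulder available, the path should run in one stage. The forecaster argued that the migrating nitrogen could not keep good overlap with both ends at once, so that the shift should be costly. It reasoned that the hydroxyl group on C7 and the methyl group on C6 would steady positive charge at the chain ends, and it expected some relief of the barrier from that. The forecaster thought that loosening at C6 and grasping at C7 would go hand in hand, with neither bond changing ahead of the other. It judged reactant and product to be close in energy, so the transition state should sit near the middle of the path.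

Now to the calculation, with two conventions set down. On the energies, barriers are counted from the minimum at the reactant end of the path; unless something else is named they are given in electronic energy, in the gas phase, at B3LYP-D3(BJ)/def2-SVP. On the bonds, by bond order is meant the Wiberg bond order in the IAO basis, by charge the IAO charge.

The thing to watch on the way up is how N1 stands between its old carbon and its new one. On the reactant side of the summit, 24% into the stretch of the path in which the bonds change, the electronic energy at B3LYP-D3(BJ)/def2-SVP in the gas phase stands at 59.6 kcal/mol above the minimum at the reactant end of the path; N1-C7 is 1.95 Å long (bond order 0.32), C6-N1 is 1.54 Å long (0.93).

Next look at the same two distances at the top of the path. There, 53% into that stretch the energy stands at 70.6 kcal/mol; N1-C7 is 1.64 Å long (bond order 0.76), C6-N1 is 1.76 Å long (0.66). As to where that summit lies, the blind forecast that the transition state would be central holds: judged by how far the bond changes have come, the transition state is central.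

What about the sequence of the two bonds to nitrogen? The forecast that the two bonds would change together along the path does not hold: along the path C6-N1 lags behind N1-C7. The course of the path is a separate matter: the forecast that the path would run in one stage holds: along the path the bonds change in one stage.

That leaves the height of the climb. The path's own summit amounts to a barrier of 70.6 kcal/mol in electronic energy above the minimum at the reactant end of the path at B3LYP-D3(BJ)/def2-SVP in the gas phase. A second energy on the same geometries comes out as a barrier of 71.1 kcal/mol in electronic energy above the minimum at the reactant end of the path at ωB97M-V/def2-TZVP//B3LYP-D3(BJ)/def2-SVP in the gas phase. On the number itself, the blind forecast of 52.0 kcal/mol for the barrier in electronic energy above the minimum at the reactant end of the path at B3LYP-D3(BJ)/def2-SVP in the gas phase lies 18.6 kcal/mol under the calculated value.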